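What does this step do to the bonds around the amidine, and how high is its barrier?

Let us begin from the structures and from what sits on the reacting atoms: `CC/[N:7]=[C:1](\C)[N:9](C)[C:2](=O)c1ccncc1>>CC[N:7](/[C:1](C)=[N:9]/C)[C:2](=O)c1ccncc1`. The step drawn here, read from left to right, is a 1,3-shift of an acyl group between the two nitrogens of an amidine.

Take the reactant slowly. C1 is the amidine carbon, and it carries a methyl group and the two nitrogens N7 and N9. N7 is joined to C1 by a double bond, and its one other substituent is an ethyl group. N9 is joined to C1 by a single bond and bears two further carbons: that of a methyl group and the carbonyl carbon C2. C2 has a double bond to oxygen, a single bond to N9, and a single bond to a ring carbon.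

That ring is a pyridine ring of six members, five carbons and one nitrogen, and it is attached through the carbon opposite its nitrogen. The ring, the ethyl group and the two methyl groups keep all their own bonds, and both sides of the arrow hold the same atoms.

Four bonds change, all among C1, C2, N7 and N9. The C2-N9 bond breaks, and a new C2-N7 bond forms. Within the amidine, N9-C1 rises to a double bond and C1-N7 drops to a single bond. What is new in the product is a nitrogen N7 that bears the carbonyl carbon C2 beside its ethyl group, and a nitrogen N9 that bears its methyl group and a double bond to C1.

The geometries come from B3LYP-D3(BJ)/def2-SVP; the barriers, electronic energies in the gas phase, count from the reactant at its lowest located minimum. Between M06-2X/def2-TZVP and ωB97M-V/def2-TZVP this step's barrier moves by -1.3 kcal/mol: from 29.1 kcal/mol to 27.8 kcal/mol. Of its class 51 steps are computed alike: for them that move has a median of -1.7 kcal/mol, and eight of ten lie between -2.0 kcal/mol and -1.3 kcal/mol: this step lies at the upper edge of that span. In eight of ten or more of these steps the class's median, added to the barrier at M06-2X/def2-TZVP, gave the barrier at ωB97M-V/def2-TZVP to within 0.4 kcal/mol: on a next step of the class computed alike allow for that much. This step's own sum, 27.4 kcal/mol, misses its barrier at ωB97M-V/def2-TZVP by 0.4 kcal/mol: within the allowance; taken as it is, the barrier at M06-2X/def2-TZVP misses that at ωB97M-V/def2-TZVP by 1.3 kcal/mol; this step is itself among the 51 steps counted.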